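`C[C:5]#[N+:7][S-:2].COC(=O)O[CH:4]=[C:1](C)C`

One group changes: on C5, methyl becomes difluoromethyl. The methyl member starts from `C[C:5]#[N+:7][S-:2]`, the difluoromethyl member from `FC(F)[C:5]#[N+:7][S-:2]`. The other molecule stays the same in both: `COC(=O)O[CH:4]=[C:1](C)C`. Now I place the change. The reacting chain in the varied molecule runs C5, N7, S2. In the other molecule, C1 and C4 are the two carbons of the double bond. C4 carries the oxygen, and C1 carries two methyl groups. Two bonds form: C5-C1 and S2-C4. C1-C4 drops to a single bond. C5-N7 is drawn triple on the left and double on the right. The changed group stands directly on C5, an atom that gains a bond.

What does this change do to the barrier? What happens at each transition state, bond by bond? Where does the step end? I take these in turn.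

The barrier comes before anything else, and for that I need an energy. The level is ωB97M-V/def2-TZVP//B3LYP-D3(BJ)/def2-SVP in the gas phase and the energies are given in electronic energy, unless something else is named; a barrier is counted from the separated molecules. Now the effect of the group: from the difluoromethyl member to the methyl member the barrier in electronic energy above the separated molecules at ωB97M-V/def2-TZVP//B3LYP-D3(BJ)/def2-SVP in the gas phase goes up by 5.0 kcal/mol, from 8.2 kcal/mol to 13.2 kcal/mol.

I go to the transition states. I want to know how far the bonds have come, and by bond order is meant the Wiberg bond order in the IAO basis, at B3LYP-D3(BJ)/def2-SVP. Where does each transition state lie on its path? The transition state is early in both members.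

The group sits on C5. The bond to ask about is C5-C1. Then comes S2-C4, at the other end of the chain. How far has each come in the two members? The two members are about the same in the mean share of their change in bond order that the two forming bonds have made, the share of its change in bond order that C5-C1 has made and the share of its change in bond order that S2-C4 has made, all at the transition state.

One thing remains at the transition state. How evenly do the two forming bonds change? The synchronicity at the transition state of the difluoromethyl member, 0.87, is smaller than that at the transition state of the methyl member, 0.93.

Now the end of the step. Each member closes a five-membered ring, and the methyl product is `COC(=O)O[C@@H]1SN=C(C)C1(C)C`, the difluoromethyl product `COC(=O)O[C@H]1SN=C(C(F)F)C1(C)C`. How do the two reaction energies compare? The reaction energy in electronic energy between the separate, relaxed molecules of the two sides at ωB97M-V/def2-TZVP//B3LYP-D3(BJ)/def2-SVP in the gas phase for the methyl member, -50.2 kcal/mol, is higher than that for the difluoromethyl member, -60.7 kcal/mol.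

I take one more look at the two barriers, this time from the calculation that supplied the geometries. The barrier in electronic energy above the separated molecules at B3LYP-D3(BJ)/def2-SVP in the gas phase for the difluoromethyl member, 1.7 kcal/mol, is lower than that for the methyl member, 8.2 kcal/mol.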